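`Clc1ccc2c(c1)[C:5](=[O:2])CCS2.[RuH:3]<-1<-2<-3<-4<-5<-6([O]CC[NH:1]6C)<-[cH]6[c]5(C)[cH]1[cH]4[c]3([cH]62)C(C)C`

Start with the organic partner, a chlorinated thiochromanone. Its ketone carbon C5 bears O2 and is bound to the aromatic ring, and the sulfur ring is fused to that aromatic ring. You will find this ketone bound to no metal atom; it waits beside the ruthenium complex: `Clc1ccc2c(c1)[C:5](=[O:2])CCS2.[RuH:3]<-1<-2<-3<-4<-5<-6([O]CC[NH:1]6C)<-[cH]6[c]5(C)[cH]1[cH]4[c]3([cH]62)C(C)C>>Clc1ccc2c(c1)[C@@H:5]([OH:2])CCS2.[Ru:3]<-1<-2<-3<-4<-56(<-[cH]7[c]1([cH]5[cH]4[c]2(C(C)C)[cH]73)C)[N:1](C)CC[O]6`. The two drawn molecules lie together as a single complex at the start and at the end. What sits on the metal? At the start Ru3 carries cymene and an amino alkoxide. You can also read H3 on Ru3, and H1 on N1, the methylated nitrogen of that ligand. As drawn, the step is a transfer of two hydrogens, one from ruthenium and one from nitrogen, to a carbonyl group. As drawn, C5-H3 and O2-H1 form while Ru3-H3 and N1-H1 break. OrbMol v2 (a neural network potential) provided the structures and energies. The aromatic ring on C5 faces the ring ligand of Ru3, and the opposite arrangement was not computed.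

The forecaster was given the drawing, the kind of step, the method and a note on the starting form, and no number. The forecaster judged that the strongly donating alkoxide left Ru3-H3 electron-rich and H3 strongly hydridic, while H1 on metal-bound N1 was acidic and held O2 by a hydrogen bond, pre-organising a ring of Ru3, H3, C5, O2, H1 and N1. It reasoned that the partners, already associated, paid nothing for coming together. With nothing around them to support separated charge, it expected proton and hydride motion to stay fairly coupled, with the hydride leading and H1 still largely on N1. It weighed the aromatic ring on C5, where conjugation and the donating sulfur opposed the withdrawing chlorine, and judged these effects to nearly cancel. It saw little hindrance at C5, tied back in the bicycle, and expected an attractive contact between the hydrogens of the aromatic ring and the π cloud of the cymene to help a little, though it had this backwards: the known contact is between the hydrogens of the cymene and the π cloud of the ketone's aromatic ring. The forecaster therefore expected an easy step through a moderately early to central saddle point, with C5-H3 still long and Ru3-H3 only modestly stretched.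

What did the calculation find? At the transition state the hydride lies nearer to carbon than to the metal but still bridges both, and the proton is on the move. C5-H3 is 1.25 Å at the top, and Ru3-H3 is 1.93 Å at the top. O2-H1 comes to 1.50 Å at the top, and N1-H1 is 1.09 Å at the top. O2-C5 is 1.31 Å at the top, and at the top Ru3-N1 is 2.13 Å. The angle Ru3-H3-C5 is 154° at the top, and the angle N1-H1-O2 is 171° at the top. How did the forecast fare on distances? The forecast of 1.55 Å for C5-H3 in the transition structure came out 0.30 Å too long, and for Ru3-H3 in the transition structure the forecast came to 1.72 Å, 0.21 Å too short. No bond lengths are given for the start and the end, as too few were checked. OrbMol v2 aims to copy ωB97M-V/def2-TZVPD, and a small network trained at that level on similar steps corrected its electronic energies. Zero-point energy is not part of the electronic energies, and a hydrogen moves in this step. Gas-phase electronic energy is meant, counted from the starting form. You are looking at a barrier that comes to 14.0 kcal/mol. Only one starting conformer and arrangement of the partners was followed. The end lies at -0.6 kcal/mol against the start, which counts as level. A stop on the way, at an ion pair in which only the hydride has moved, is not ruled out by this method, and it would mean a second saddle point. And the forecast of the climb? For the barrier the guess stood at 7.0 kcal/mol, 7.0 kcal/mol too low.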